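`O=[N+]([O-])c1cccc([C@@H:7]([C:6]#[CH:4])[O:1][CH:9]=[CH2:3])c1`

Before any energy is trusted, what has to happen to the bonds? C3-C4 forms and O1-C7 breaks. Around these two events, read from the drawn structures alone, C9-O1 rises to a double bond, C7-C6 rises to a double bond, C3-C9 drops to a single bond, and the triple bond C6-C4 is drawn as a double bond in the product. The starting molecule is `O=[N+]([O-])c1cccc([C@@H:7]([C:6]#[CH:4])[O:1][CH:9]=[CH2:3])c1`: C7 carries the nitrophenyl ring, the alkyne carbon C6 and the ether oxygen O1, and O1 in turn carries the vinyl group C9 and C3. The product is `O=[N+]([O-])c1cccc([CH:7]=[C:6]=[CH:4][CH2:3][CH:9]=[O:1])c1`, an allene running from C7 through C6 to C4, with the methylene C3 and the aldehyde group of C9 and O1 attached at C4. At the saddle point the reacting atoms form a ring of six atoms: O1, C9, C3, C4, C6 and C7.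

What must be known before a barrier means anything? The level, the medium, the kind of energy and the zero of the count. For what comes next, the level is B3LYP-D3(BJ)/def2-SVP in the gas phase and the energies are given in electronic energy, unless something else is named; a barrier is counted from the reactant at its lowest located minimum. The saddle point and the minima on both sides were optimised at that level, and every other level named below is a single point on those same structures.

How high is the barrier at the geometry's own level? The optimised structures yield a barrier of 23.8 kcal/mol in electronic energy above the reactant at its lowest located minimum at B3LYP-D3(BJ)/def2-SVP in the gas phase.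

A sceptic then asks what another level makes of the same step. With the basis set kept, the single points give a barrier of 26.7 kcal/mol in electronic energy above the reactant at its lowest located minimum at PBE0-D3(BJ)/def2-SVP//B3LYP-D3(BJ)/def2-SVP in the gas phase. What does the third level say? There the calculation finds a barrier of 29.3 kcal/mol in electronic energy above the reactant at its lowest located minimum at ωB97X-D/6-311+G(d,p)//B3LYP-D3(BJ)/def2-SVP in the gas phase. And the fourth? It returns a barrier of 30.1 kcal/mol in electronic energy above the reactant at its lowest located minimum at ωB97X-D/def2-TZVP//B3LYP-D3(BJ)/def2-SVP in the gas phase.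

Where does the step end in energy? At the geometry's own level the computed result is a reaction energy in electronic energy between the separate, relaxed molecules of the two sides at B3LYP-D3(BJ)/def2-SVP in the gas phase that comes to -30.9 kcal/mol. The second level has a reaction energy in electronic energy between the separate, relaxed molecules of the two sides at PBE0-D3(BJ)/def2-SVP//B3LYP-D3(BJ)/def2-SVP in the gas phase that comes to -32.3 kcal/mol. The third level has a reaction energy in electronic energy between the separate, relaxed molecules of the two sides at ωB97X-D/6-311+G(d,p)//B3LYP-D3(BJ)/def2-SVP in the gas phase that comes to -29.1 kcal/mol. From the fourth comes a reaction energy in electronic energy between the separate, relaxed molecules of the two sides at ωB97X-D/def2-TZVP//B3LYP-D3(BJ)/def2-SVP in the gas phase that comes to -28.6 kcal/mol.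

How large is each shift of the barrier against the geometry's own level? In the same order of levels, going from B3LYP-D3(BJ)/def2-SVP to PBE0-D3(BJ)/def2-SVP//B3LYP-D3(BJ)/def2-SVP, in electronic energy in the gas phase, raises the barrier, counted from the reactant at its lowest located minimum, by 2.9 kcal/mol. Next, going from B3LYP-D3(BJ)/def2-SVP to ωB97X-D/6-311+G(d,p)//B3LYP-D3(BJ)/def2-SVP, in electronic energy in the gas phase, raises the barrier, counted from the reactant at its lowest located minimum, by 5.5 kcal/mol. Finally, going from B3LYP-D3(BJ)/def2-SVP to ωB97X-D/def2-TZVP//B3LYP-D3(BJ)/def2-SVP, in electronic energy in the gas phase, raises the barrier, counted from the reactant at its lowest located minimum, by 6.3 kcal/mol.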